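A: Bonds to make and break in `Br[C@H:7]1[CH2:6][C:1](c2ccccc2)=[N:4]1>>Br/[CH:7]=[N:4]\[C:1](c1ccccc1)=[CH2:6]`: C6-C7 breaks, and no new bond forms between atoms that stood apart. C6-C1 rises to a double bond, N4-C7 rises to a double bond, and C1-N4 drops to a single bond.

B: What do the two sides look like around those atoms?

A: The ring on the left holds four atoms: C1, N4, C7 and C6. The bromine stands on C7 and the phenyl group on C1, on both sides. The right side is an open chain, with C7, N4, C1 and C6 in a row.

B: What do we call the step?

A: The step drawn here, read from left to right, is a four-electron ring opening of a 1-azetine.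

B: Where does the geometry come from?

A: The saddle point and the minima on both sides were optimised at B3LYP-D3(BJ)/def2-SVP. Every other level is a single point on those geometries.

B: Then two things are open. How high is the barrier, and how far does that number differ from level to level? And does the reaction energy keep its sign from one level to the next?

A: One convention for all that follows: energies are given in electronic energy at B3LYP-D3(BJ)/def2-SVP in the gas phase, unless something else is named, and a barrier is counted from the reactant at its lowest located minimum. The calculation finds a barrier of 41.3 kcal/mol in electronic energy above the reactant at its lowest located minimum at B3LYP-D3(BJ)/def2-SVP in the gas phase. Beside it stands a reaction energy of -5.4 kcal/mol in electronic energy between the separate, relaxed molecules of the two sides at B3LYP-D3(BJ)/def2-SVP in the gas phase.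

B: What comes out at B3LYP/def2-SVP?

A: That single point gives a barrier of 42.4 kcal/mol in electronic energy above the reactant at its lowest located minimum at B3LYP/def2-SVP//B3LYP-D3(BJ)/def2-SVP in the gas phase. With it comes a reaction energy of -4.1 kcal/mol in electronic energy between the separate, relaxed molecules of the two sides at B3LYP/def2-SVP//B3LYP-D3(BJ)/def2-SVP in the gas phase. Going from B3LYP-D3(BJ)/def2-SVP to B3LYP/def2-SVP//B3LYP-D3(BJ)/def2-SVP, in electronic energy in the gas phase, raises the barrier, counted from the reactant at its lowest located minimum, by 1.1 kcal/mol.

B: Now one basis set after the other: what of B3LYP-D3(BJ)/def2-TZVP?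

A: There the computed value is a barrier of 40.5 kcal/mol in electronic energy above the reactant at its lowest located minimum at B3LYP-D3(BJ)/def2-TZVP//B3LYP-D3(BJ)/def2-SVP in the gas phase. The two sides stand at a reaction energy of -5.7 kcal/mol in electronic energy between the separate, relaxed molecules of the two sides at B3LYP-D3(BJ)/def2-TZVP//B3LYP-D3(BJ)/def2-SVP in the gas phase. Going from B3LYP-D3(BJ)/def2-SVP to B3LYP-D3(BJ)/def2-TZVP//B3LYP-D3(BJ)/def2-SVP, in electronic energy in the gas phase, moves the barrier, counted from the reactant at its lowest located minimum, by 0.8 kcal/mol, which counts as about the same.

B: And the other functional, ωB97X-D/def2-SVP?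

A: For that one the calculation has a barrier of 47.4 kcal/mol in electronic energy above the reactant at its lowest located minimum at ωB97X-D/def2-SVP//B3LYP-D3(BJ)/def2-SVP in the gas phase. Next to it stands a reaction energy of 0.7 kcal/mol in electronic energy between the separate, relaxed molecules of the two sides at ωB97X-D/def2-SVP//B3LYP-D3(BJ)/def2-SVP in the gas phase. Going from B3LYP-D3(BJ)/def2-SVP to ωB97X-D/def2-SVP//B3LYP-D3(BJ)/def2-SVP, in electronic energy in the gas phase, raises the barrier, counted from the reactant at its lowest located minimum, by 6.1 kcal/mol.

B: Then ωB97X-D/def2-TZVP?

A: Here we have a barrier of 46.7 kcal/mol in electronic energy above the reactant at its lowest located minimum at ωB97X-D/def2-TZVP//B3LYP-D3(BJ)/def2-SVP in the gas phase. It comes with a reaction energy of 0.7 kcal/mol in electronic energy between the separate, relaxed molecules of the two sides at ωB97X-D/def2-TZVP//B3LYP-D3(BJ)/def2-SVP in the gas phase. Going from B3LYP-D3(BJ)/def2-SVP to ωB97X-D/def2-TZVP//B3LYP-D3(BJ)/def2-SVP, in electronic energy in the gas phase, raises the barrier, counted from the reactant at its lowest located minimum, by 5.4 kcal/mol.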